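In `[Cl:8][C:3][Cl:9].[CH:7]#[CH:5]>>[Cl:8][C@@:3]1([Cl:9])[CH:7]=[CH:5]1`, which bonds have to be made, and which broken? C3-C7 and C3-C5 have to be made: two new bonds, both from the one atom C3. Nothing is broken as drawn, and every atom on the left stands again on the right. The one other connection that changes in the drawing is C7-C5, a triple bond on the left and a double bond on the right.

As drawn, from left to right, this step is an addition of a singlet carbene to an alkyne (a cyclopropene forms).

What are the two molecules on the left? One is the carbene: C3 is bonded to Cl8 and Cl9 and to nothing else, and it carries no hydrogen. The other is ethyne, two carbons, C7 and C5, joined by the triple bond, with one hydrogen on each.

What sits at the reacting atoms? On C3 stand the two chlorine atoms, Cl8 and Cl9, and they stay on C3 on both sides of the arrow. On C7 and on C5 stands one hydrogen each, and no other group. The left side has no ring and no formal charge on any atom. The two alkyne carbons bear the same thing, so as drawn C3 meets a partner whose two ends differ in their labels alone.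

What stands on the right? One molecule holds all three carbons. C3 now has four bonds, to Cl8, Cl9, C7 and C5. C7 and C5 are bonded to each other and each of them to C3, so a ring of three atoms closes. Each of C7 and C5 keeps its hydrogen, and the double bond C7-C5 lies in the ring, opposite the carbon with the two chlorines.

What remains open once the two ends are drawn? The drawing holds the start and the finish of C3-C7 and C3-C5, and nothing between them. The path was followed from the saddle point down to both ends, to the two partners on one side and to the product on the other. How far have the two new bonds come at that saddle point, and where does this step stand among its like?

How far a bond has come means the share that it has made of its change in Wiberg bond order between the path's two ends; energies are electronic, at B3LYP-D3(BJ)/def2-SVP, in the gas phase, counted from the complex of the two partners. 4.1 kcal/mol is the barrier, -66.8 kcal/mol the reaction energy. The saddle point in numbers: C3-C7 2.11 Å (bond order 0.33) and C3-C5 2.64 Å (bond order 0.28). At the saddle point the two forming bonds have come 28% of their way on the mean; its class, 45 steps computed alike, has a median of 26%, with eight of ten from 18% to 31%: this step lies inside that span. Halved at the median of their reaction energies, -66.8 kcal/mol, these steps show a median of 26% at the saddle points of the more downhill half and of 24% in the other half: 2 points apart, the more downhill half the further along, but step by step the tie runs the other way (a correlation of +0.56 between reaction energy and progress): in this class the two halves do not part clearly; this step is of the more downhill half. Three classes, computed alike and ordered by their median reaction energies, each with that median and, behind it, the median of how far the bonds have come at its saddle points: this step's own class, 45 steps: -66.8 kcal/mol, 26%; 209 steps of the kind a four-electron ring opening of a 2H-oxete: -27.6 kcal/mol, 48%; 632 steps of the kind an electrocyclic ring opening of a cyclobutenone to a vinylketene: -1.5 kcal/mol, 59%. Within 8 points of the median of this step's class: there lie eight of ten or more of its steps, and so much a next step of the class has to allow for.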